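How high is the barrier when a manganese hydride delivers its hydrogen to a ketone? The case at hand is drawn here: `C[C@H](Sc1ccc(N)cc1)[C:2](c1ccccc1)=[O:5].[MnH:6]<-1<-2(<-[NH:7](CC[P:8]2(C)C)CC[P:4]1(C)C)(<-[C-]#[O+])<-[C-]#[O+]>>C[C@H](Sc1ccc(N)cc1)[C@@H:2](c1ccccc1)[O-:5].[Mn+:6]<-1<-2(<-[C-]#[O+])(<-[C-]#[O+])<-[P:4](C)(C)CC[NH:7]1CC[P:8]2(C)C`. In kind, the step is a hydride transfer from manganese to a carbonyl carbon, which gives an ion pair. By the drawing, C2-H6 forms, and Mn6-H6 breaks. On the ketone, C2 carries O5, a phenyl ring and a branched carbon; that carbon bears a methyl group and a sulfur atom linked to an aminophenyl ring. The ligands of Mn6 at the start include two carbon monoxide ligands and an amine pincer with two dimethylphosphino arms. H6 sits on Mn6, and N7 of the pincer carries H7, with ethylene links leading from N7 to P4 and P8. At the start the two molecules make up one complex. The origin of the energies and structures is the neural network potential OrbMol v2. All three points were calculated as singlets.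

The forecaster had the drawing, the kind of step, the method and a note on the starting form, but no number. The forecaster judged H6 quite hydridic, the electron-rich phosphino arms and the amine donor outweighing the accepting carbon monoxide ligands, and it reasoned that the methyl groups on phosphorus left the hydride open to attack. It expected H7 to stay on N7 and to hydrogen-bond to O5, polarising the carbonyl first and then tightening as charge built there, and it took this contact as the main stabilisation of the ion pair in the gas phase, where nothing screens the charges. It reasoned that partial loss of conjugation with the phenyl ring at C2 would add to the barrier, as would the branched neighbour, while the sulfur group made C2 more electrophilic and the distant amino group offset this slightly. Charge separation led it to judge the step uphill and the saddle point fairly late, with the hydride well displaced from the metal, although it expected the metal-hydrogen bond to stretch only modestly in absolute terms. It settled on a moderate barrier, the hydrogen bond assisting the transfer while the count began from the relaxed minimum.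

The calculation gives its account with the energies first. OrbMol v2 approximates ωB97M-V/def2-TZVPD, and a small network trained at that level on similar steps corrected its electronic energies. Zero-point energy is missing from the electronic energies, while a hydrogen moves in this step. Energies are gas-phase electronic energy, measured from the starting minimum. The step passes over a 6.4 kcal/mol barrier. The barrier starts from a single conformer and arrangement of the partners, and a lower one may exist. For the barrier the forecast was 12.0 kcal/mol, 5.6 kcal/mol too high. The end lies at 0.3 kcal/mol against the start, which counts as level.

The geometry of the transition state comes next, beginning with the moving hydrogen. C2-H6 is 1.69 Å at the saddle; for C2-H6 in the transition state the forecast stood at 1.60 Å, 0.09 Å too short. Mn6-H6 is 1.71 Å at the saddle; on Mn6-H6 at the saddle point the forecaster named 1.74 Å, which is 0.03 Å too long. The angle Mn6-H6-C2 measures 147° at the saddle. The carbonyl and the amine hydrogen are the other partners in the step. O5-C2 reads 1.24 Å in the transition state, and N7-H7 is 1.03 Å at the saddle point. At the transition state O5···H7 reads 1.79 Å. The pincer donors stay attached to Mn6 in both drawn forms. At the saddle point Mn6-N7 measures 2.14 Å. Mn6-P8 is 2.26 Å in the transition structure, and Mn6-P4 is 2.27 Å at the saddle point.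

In the drawn product, O5 carries the negative charge and Mn6 the positive one, and C2 has become a stereocentre bearing the former H6, O5, the phenyl ring and the branched carbon. At the end H7 is still on N7 and holds O5, and the two ions lie together as a pair. Though it is not drawn, at the end H6 is still held by Mn6 as well. No bond lengths are given for the start and the end, as too few were checked. The earlier and later steps of the cycle were not computed.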